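Looking at `CC[C:5]#[N+:4][CH-:9]/[C:1](C)=[N:8]/c1cc(F)cc(F)c1>>CC[c:5]1[n:4][cH:9][c:1](C)[n:8]1-c1cc(F)cc(F)c1`, which bonds have to be made and which broken, and what is each molecule?

One bond has to be made, C5-N8, and none has to be broken: every other change is a change of bond order between atoms that remain joined.

The step drawn here, read from left to right, is a ring closure of a C-imidoyl nitrile ylide to an imidazole.

The molecule on the left is an open chain with two opposite formal charges, a positive one on N4 and a negative one on C9. C5 and N4 are joined by a triple bond, and C5 carries an ethyl group at the end of the chain. C9 carries one hydrogen, and C1 carries a methyl group. At the other end of the chain stands N8, an imine nitrogen bearing a phenyl ring with fluorine at both meta positions.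

The molecule on the right is an imidazole, a neutral five-membered ring holding two nitrogen atoms. The new bond C5-N8 closes this ring by joining the two ends of the chain. In a Kekulé drawing of the product, C9-C1 rises to a double bond and C1-N8 drops to a single bond. The formal charges on N4 and C9 are gone from that drawing. C5-N4, a triple bond on the left, is a double bond there.

The class is one in which one molecule becomes another; both reaction energies are differences between the reactant and the product, each at its lowest located minimum, product side less reactant side; the geometries, the harmonic frequencies and the energies all come from one level, B3LYP-D3(BJ)/def2-SVP in the gas phase; 298.15 K, every species an ideal gas at 1 atm; the entropy term means minus the temperature times the entropy of the product side less that of the reactant side, so lost entropy shows as a plus.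

For this step the calculation gives a reaction energy of -53.9 kcal/mol in electronic energy and of -48.9 kcal/mol in free energy: its correction is +5.0 kcal/mol.

This correction is made of +1.8 kcal/mol in zero-point energy and thermal enthalpy and +3.2 kcal/mol in the entropy term.

Over all 17,607 computed steps in which one molecule becomes another, whatever their class, none larger than 26 non-hydrogen atoms, the median correction is +0.1 kcal/mol, four in five from -1.6 kcal/mol to +3.1 kcal/mol; for any such step of a class not counted here the rule by the count of molecules lets the electronic reaction energy stand as the estimate; margin 3.0 kcal/mol.

In this class by itself 77 steps are counted: a median correction of +4.9 kcal/mol, with four in five from +3.8 kcal/mol to +5.8 kcal/mol; this step's own correction lies inside that range.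

With the class known, add 4.9 kcal/mol to a further step's electronic reaction energy to get the one in free energy, with a margin of 1.1 kcal/mol, which is that range's greatest distance from the median and holds at least four in five of the counted corrections; a margin here is on the correction alone, not on the reaction energy's own accuracy.

This step by the count of molecules: -53.9 kcal/mol unchanged, against -48.9 kcal/mol from the calculation, a gap of 5.0 kcal/mol, outside the count's margin of 3.0 kcal/mol.

With the class's median instead, -53.9 kcal/mol plus 4.9 kcal/mol makes -49.0 kcal/mol, 0.1 kcal/mol away from the computed -48.9 kcal/mol, inside the class's margin of 1.1 kcal/mol; on this step the class's rule is the closer of the two. This step's electronic reaction energy is better taken from ωB97M-V/def2-TZVP, which on the same geometries gives -61.2 kcal/mol.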